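Looking at `C1([N:3](CCC)CCC)CCC(CC1)=C(C#C)C#C.[CH3:9][Cl:2]>>C(C)C[N+:3]([CH3:9])(CCC)C1CCC(=C(C#C)C#C)CC1.[Cl-:2]`, the forecaster reasoned that two neutral molecules would have to become a cation and an anion. The drawing shows a displacement of halide from an alkyl halide by a tertiary amine. In the substrate N3 carries two propyl chains and a ring carbon, and in the chloromethane C9 is bonded to Cl2. Across the six-membered ring from that nitrogen, a ring carbon is double-bonded to a carbon bearing two ethynyl groups, and this part of the substrate is the same on both sides. In the product N3 carries four carbons and a formal positive charge, and Cl2 stands alone as chloride. N3-C9 forms and C9-Cl2 breaks.

The forecaster expected nothing to stabilise that separation of charge, so the step should be strongly uphill. The forecaster thought the alkyl groups would make the nitrogen a better donor, and it thought the large molecule could absorb some of the developing positive charge. Both effects should bring the electronic barrier below that of a small amine. Against that, the three groups on nitrogen would have to flatten away from the incoming methyl group, and the propyl chains should lose some freedom. The forecaster reasoned that bringing two separate molecules together at standard pressure would add a further cost in free energy. The forecaster expected C9-Cl2 to be well stretched at the transition state because charge would have to develop substantially before the system turned over. It expected N3-C9 to be longer than a finished bond, and it reasoned that the groups on nitrogen would keep that atom somewhat back.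

Coordinates and energies come from the neural network potential OrbMol v2. The scale is gas-phase free energy (low modes treated after Grimme, 298 K, 1 atm), from the isolated molecules, save where noted. In the calculation the step has a barrier of 40.9 kcal/mol. The blind guess of 34.0 kcal/mol for the barrier lies 6.9 kcal/mol under the calculated value. The path was traced from one starting conformer.

Now the geometry of the saddle point. N3, C9 and Cl2 make an angle N3-C9-Cl2 of 180° at the saddle point. Wiberg bond orders and charges are those of GFN2-xTB. The two changing bonds show a bond order of 0.43 for N3-C9 at the saddle point and a bond order of 0.48 for C9-Cl2. As for the two molecules, the substrate has given up charge at the saddle point, and the chloromethane has taken up charge at the transition state.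

The chloromethane shows C9-Cl2 at 1.78 Å at the path's start, against C9-Cl2 measuring 2.34 Å in the transition structure. The forecast of 2.40 Å for C9-Cl2 is 0.06 Å longer than the calculated value. The product cation shows N3-C9 measuring 1.50 Å at the end of the path, against N3-C9 measuring 1.94 Å at the saddle. The guess of 2.02 Å for N3-C9 is 0.08 Å longer than the calculated value. The potential mimics ωB97M-V/def2-TZVPD.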